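`N#C[C:7](=[CH2:5])[CH-:6][N+:2]#[C:3]c1ccc(Br)cc1`

Study notes, one ring closure. Start with what sits where in the drawing. C3 carries the bromophenyl group and is triply bonded to N2, which bears the formal plus charge. N2 is joined to C6, a carbon with one hydrogen and the formal minus charge. C6 is joined to C7, and C7 carries the cyano group and a double bond to C5, a methylene end. The chain therefore runs C3, N2, C6, C7, C5, with the bromophenyl group on one end atom and two hydrogens on the other.

The step as drawn: `N#C[C:7](=[CH2:5])[CH-:6][N+:2]#[C:3]c1ccc(Br)cc1>>N#C[C:7]1=[CH:6][N:2]=[C:3](c2ccc(Br)cc2)[CH2:5]1`

As drawn, from left to right, this step is a 1,5-electrocyclisation of a C-vinyl nitrile ylide.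

One bond forms as drawn, C3-C5. On the right, C3 has three neighbours: N2, C5 and a carbon of the bromophenyl ring. C6-C7 rises to a double bond and C7-C5 drops to a single bond. C3-N2 is drawn triple on the left and double on the right. The formal charges are gone on the right. The cyano group stays on C7 and the bromophenyl group stays on C3. The product as drawn has a five-membered ring with one nitrogen in it. Its atoms, in order, are C3, N2, C6, C7 and C5.

For the numbers from here on, energies are given in electronic energy at B3LYP-D3(BJ)/def2-SVP in the gas phase and a barrier is counted from the minimum at the reactant end of the path, unless something else is named. Also, bond orders are Wiberg bond orders in the IAO basis and charges are IAO charges.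

Where does the transition state lie? 29% of the stretch of the path in which the bonds change lies before the transition state. How far has the bond change come at the transition state? Judged by how far the bond change has come at the transition state, 24% (under 40% early, over 60% late), the transition state is early; the per cent of the stretch says where it lies on the way, which is another measure.

Atoms to watch now: C3 and C5. At 29% of the stretch of the path in which the bonds change, the electronic energy at B3LYP-D3(BJ)/def2-SVP in the gas phase is 10.7 kcal/mol above the minimum at the reactant end of the path, with C3-C5 at 2.46 Å (bond order 0.32). How high is the barrier? The calculation gives a 10.7 kcal/mol barrier above the minimum at the reactant end of the path, in electronic energy at B3LYP-D3(BJ)/def2-SVP in the gas phase. Beside it stands an 8.6 kcal/mol barrier above the minimum at the reactant end of the path, in electronic energy at ωB97M-V/def2-TZVP//B3LYP-D3(BJ)/def2-SVP in the gas phase. The path has a single stage.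

Where along the stretch does C3-C5 reach its halfway mark? C3-C5 is half changed at 49% of the stretch of the path in which the bonds change.

Back to C3 and C5 on the computed path. At 98% of the stretch of the path in which the bonds change, the electronic energy at B3LYP-D3(BJ)/def2-SVP in the gas phase is 29.2 kcal/mol below the minimum at the reactant end of the path, with C3-C5 at 1.66 Å (bond order 0.96). At 98% of that stretch the path is not yet at its end: the energy there lies 17.2 kcal/mol above the minimum at the product end of the path. The step has a reaction energy of -46.4 kcal/mol between the minima at the two ends of the path, in electronic energy at B3LYP-D3(BJ)/def2-SVP in the gas phase. This step's reaction energy is better taken from ωB97M-V/def2-TZVP, which on the same geometries gives -53.4 kcal/mol.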